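Notes to self on the fragmentation `N[CH2:7][CH:2](N)[CH:8]=O>>N/[CH:7]=[CH:2]\N.O=[CH2:8]`. What the forecaster could see: the drawn structures, the list of bonds that change, the level and the medium. What it could not see: any energy, any length, any bond order from the calculation.

Reading the structures. The reactant `N[CH2:7][CH:2](N)[CH:8]=O` carries an aldehyde carbon C8 on C2, and C2 is joined to C7, which holds H7. An amino group stands on C2 and another on C7. In the step C8-H7 forms, C7-H7 breaks and C2-C8 breaks. The fragments are `N/[CH:7]=[CH:2]\N` and `[CH2:8]=O`. The reacting atoms H7, C7, C2 and C8 close a ring of four atoms at the saddle point, and the hydrogen goes from carbon to carbon while the oxygen takes no part in the ring.

Now the forecast, retold. The forecaster reasoned that a hydrogen transfer through four centres coupled to cleavage of a carbon-carbon bond would be intrinsically costly. It thought that H7 could travel as a hydride-like particle toward the carbonyl carbon, and that the amino group on C2 should steady positive charge building there as the carbon-carbon bond lengthens. The forecaster argued that the amino group on C7 would help the breaking bond to hydrogen and the developing double bond. These effects were expected to take something off the barrier while leaving it very costly. On geometry, the forecaster assumed that the heavy-atom motion should be advanced before the hydrogen could reach its acceptor, so it expected a considerably stretched carbon-carbon bond. The hydrogen was expected to sit roughly midway between the two carbons, with its old bond only partly stretched. The forecaster judged that both cleavages would be under way while the products would still be unformed, so it expected a central transition state.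

Next, the calculated saddle point. The geometry shows lengths of 1.28 Å for C8-H7 and 1.71 Å for C7-H7 and 1.61 Å for C2-C8 at the transition state. For reference, the starting geometry has C7-H7 measuring 1.10 Å at the reactant end of the path and C2-C8 measuring 1.52 Å. A word on definitions: the bond orders are of Wiberg's kind, in the IAO basis and the charges are IAO charges. In those terms C7-H7 has made 75% of its change in bond order at the transition state, and C2-C8 has made 15% of its change in bond order. For the new bond, C8-H7 has made 68% of its change in bond order. As for the sequence, along the path C2-C8 lags behind C7-H7, and along the path C7-H7 and C8-H7 change together. The vibrational analysis gives a single imaginary frequency of 828i cm-1, and of the stretching of the three forming and breaking bonds in the imaginary mode, C7-H7 makes up 71%. H7 itself carries 0.12 e on H7 at the reactant end of the path and 0.01 e on H7 at the transition state.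

Now the energies, with the convention stated once: energies are given in electronic energy at B3LYP-D3(BJ)/def2-SVP in the gas phase, unless something else is named, and a barrier is counted from the minimum at the reactant end of the path. The calculation gives a barrier of 50.6 kcal/mol in electronic energy above the minimum at the reactant end of the path at B3LYP-D3(BJ)/def2-SVP in the gas phase. For the whole step it gives a reaction energy of 18.1 kcal/mol in electronic energy between the minima at the two ends of the path at B3LYP-D3(BJ)/def2-SVP in the gas phase.

Verdicts, item by item. On the height of the climb: the blind forecast of 66.0 kcal/mol for the barrier in electronic energy above the minimum at the reactant end of the path at B3LYP-D3(BJ)/def2-SVP in the gas phase came out 15.4 kcal/mol too high. On the old bond to hydrogen: the blind forecast of 1.40 Å for C7-H7 at the transition state came out 0.31 Å too short. On the carbon-carbon bond: the forecast of 2.10 Å for C2-C8 came out 0.49 Å too long. On the place of the saddle point along the path: the blind forecast that the transition state would be central holds: this is a central transition state.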